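The question is which bonds change between the labelled atoms in `[CH2:2]=[N+:7]=[N-:3].C1COC([C:1]#[N:9])O1>>C1COC([C:1]2=[N:9][N:3]=[N:7][CH2:2]2)O1`, what barrier two kinds of calculation give for this step, and what allowance that leaves for a next step of its class. In diazomethane, `[CH2:2]=[N+:7]=[N-:3]`, C2 is a methylene end: it carries two hydrogens and is bonded to N7 by a double bond. N7 bears the formal positive charge and N3, at the other end of the chain of three atoms, the formal negative charge. In `[N:9]#[C:1]C1OCCO1`, C1 is the carbon of the cyano group and N9 is its nitrogen, which carries no substituent. C1 is attached to a ring carbon that bears one hydrogen and stands between two oxygens. That ring has five members, two oxygens and three carbons, and it stands unchanged on both sides of the arrow.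

As drawn, from left to right, this step is a 1,3-dipolar cycloaddition of a diazo compound to a nitrile.

The two ends of the chain of three atoms meet the two atoms of the cyano group. C2-C1 forms and N3-N9 forms, so two new bonds join the reactants. C2-N7 drops to a single bond. C1-N9 drops to a double bond. As drawn, a double bond joins N7 and N3 on both sides of the arrow. The formal charges on N7 and N3 are gone in `C1COC([C:1]2=[N:9][N:3]=[N:7][CH2:2]2)O1`. New in it is a five-membered ring of C1, N9, N3, N7 and C2, in which C2 is a methylene carbon and C1 bears the oxygen ring as its substituent.

Gas phase, electronic energies, barriers from the separated molecules; the geometries come from B3LYP-D3(BJ)/def2-SVP. +3.9 kcal/mol: by so much this step's barrier moves from B3LYP-D3(BJ)/def2-SVP, 12.7 kcal/mol, to ωB97M-V/def2-TZVP, 16.6 kcal/mol. That move has a median of +3.5 kcal/mol in its class (44 steps computed alike) and runs from +2.9 kcal/mol to +6.3 kcal/mol in eight of ten: this step lies inside that span. In eight of ten or more of these steps the class's median, added to the barrier at B3LYP-D3(BJ)/def2-SVP, gave the barrier at ωB97M-V/def2-TZVP to within 2.8 kcal/mol: on a next step of the class computed alike allow for that much. For this step the sum is 16.2 kcal/mol and the barrier at ωB97M-V/def2-TZVP 16.6 kcal/mol: 0.4 kcal/mol apart, within the allowance; taken as it is, the barrier at B3LYP-D3(BJ)/def2-SVP misses that at ωB97M-V/def2-TZVP by 3.9 kcal/mol; this step is itself among the 44 steps counted.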